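On seeing `[CH2:8]=[O+:7][O-:9].COC[C:1](C)=[CH2:2]>>COC[C@:1]1(C)[O:9][O:7][CH2:8][CH2:2]1`, the forecaster thought of a carbonyl oxide approaching the substituted end of an alkene. As drawn, from left to right, this step is a 1,3-dipolar cycloaddition of a carbonyl oxide to an alkene. Partner A is `[CH2:8]=[O+:7][O-:9]`, which bears O7, C8 and O9, and partner B is `[CH2:2]=[C:1](C)COC`, which bears C1 and C2.

Read the drawing with me. C1 carries a methyl group and a methoxymethyl group, and C2 is a bare methylene end. C8 is a methylene end as well, O7 stands in the middle of the dipole, and O9 stands at its other end. Two bonds form, C8-C2 and O9-C1. C8-O7 drops to a single bond, and so does C2-C1. What do you get? You get `COC[C@@:1]1(C)[CH2:2][CH2:8][O:7][O:9]1`, which has a five-membered ring. O7 and O9 stand next to each other in that ring, and C1 keeps both of its substituents.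

So what should such a pair do at the saddle point? The forecaster reasoned that the methoxymethyl group would get in the way at C1. It expected O9-C1 to lag behind C8-C2 for that reason. The forecaster pictured C8-C2 as the tighter contact at the transition state, and it pictured O9-C1 as the longer, more stretched one. And the climb? The forecaster argued that this step should release a great deal of energy, and it expected a low intrinsic barrier. The forecaster reasoned that organizing two partners would add a penalty, and that this penalty should show in the free energy barrier above their complex. The forecaster concluded that the large release of energy and the long forming bonds should place the transition state early.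

Now leave the forecast and turn to the calculation, beginning with the geometry of the saddle point. The optimised structure has C8-C2 measuring 2.42 Å at the transition state. The forecast of 2.15 Å for C8-C2 was 0.27 Å too short. Now the other contact. In the same structure you find O9-C1 measuring 2.52 Å. The forecast of 2.40 Å for O9-C1 was 0.12 Å too short, which counts as a hit. Where do these contacts end up? The finished ring carries C8-C2 measuring 1.53 Å at the product end of the path and O9-C1 measuring 1.45 Å.

How far have the bonds come by the saddle point? By bond order is meant the Wiberg bond order in the IAO basis, by charge the IAO charge, at B3LYP-D3(BJ)/def2-SVP. For the forming bonds, the calculation finds C8-C2 with a bond order of 0.21 at the transition state and O9-C1 with a bond order of 0.13. On the bonds already present in the partners, you have C8-O7 with a bond order of 1.45 and C2-C1 with a bond order of 1.70. Counted against the whole change, C8-C2 stands at 19% of its change in bond order, and O9-C1 stands at 13% of its change in bond order. The two forming bonds have made 16% of their change in bond order on average, with a synchronicity of 0.82 at the transition state. The blind forecast that the transition state would be early holds: the transition state is early.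

Energies enter the story next, so fix their terms. The level is M06-2X/def2-TZVP//B3LYP-D3(BJ)/def2-SVP in the gas phase and the energies are given in free energy (low modes after Grimme, 1 atm), unless something else is named; a barrier is counted from the complex of the two partners. What lies between the orbitals of the two partners? Partner B has the HOMO of partner B at -6.7 eV at B3LYP-D3(BJ)/def2-SVP, and partner A has the LUMO of partner A at -2.6 eV at B3LYP-D3(BJ)/def2-SVP. The gap from the HOMO of partner B to the LUMO of partner A at B3LYP-D3(BJ)/def2-SVP, 4.1 eV, is smaller than the gap from the HOMO of partner A to the LUMO of partner B at B3LYP-D3(BJ)/def2-SVP, 7.2 eV. How much charge crosses between the partners at the saddle point? Partner A has taken up 0.09 e of charge at the transition state, and partner B has given up 0.09 e of charge at the transition state. Atom by atom, C1 carries 0.05 e on C1 at the reactant end of the path and 0.09 e on C1 at the transition state. On O9 you see -0.45 e on O9 at the reactant end of the path and -0.45 e on O9 at the transition state.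

What does it cost to bring each partner to its saddle-point shape? The electronic distortion energy of partner A at B3LYP-D3(BJ)/def2-SVP in the gas phase, 2.8 kcal/mol, and that of partner B, 2.8 kcal/mol, are about the same. What comes back once the two partners meet in those shapes? Here you have an electronic interaction energy of -15.8 kcal/mol between the two distorted partners at the transition state at B3LYP-D3(BJ)/def2-SVP in the gas phase. Now look at the whole step from end to end. The computed path has a reaction energy in free energy (low modes after Grimme, 1 atm) between the minima at the two ends of the path at M06-2X/def2-TZVP//B3LYP-D3(BJ)/def2-SVP in the gas phase that comes to -58.4 kcal/mol. How high is the climb on that path? On the geometries optimised at B3LYP-D3(BJ)/def2-SVP, the saddle point's and those of the minima on both sides, the barrier in free energy (low modes after Grimme, 1 atm) above the complex of the two partners in the gas phase comes to 3.2 kcal/mol at B3LYP-D3(BJ)/def2-SVP, 3.0 kcal/mol at B3LYP-D3(BJ)/6-31G(d), 2.4 kcal/mol at PBE0-D3(BJ)/def2-SVP, 4.9 kcal/mol at ωB97X-D/6-311+G(d,p) and 4.7 kcal/mol at M06-2X/def2-TZVP. The blind forecast of 10.5 kcal/mol for the barrier in free energy (low modes after Grimme, 1 atm) above the complex of the two partners at M06-2X/def2-TZVP//B3LYP-D3(BJ)/def2-SVP in the gas phase was 5.8 kcal/mol too high.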